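`C1COC(/[CH:8]=[S+:6]/[O-:9])O1.FC(F)(F)[C:1]#[CH:7]`

Notes on the drawing, groups on the reacting atoms. C8 carries one hydrogen and a dioxolane ring, attached through that ring's acetal carbon, the carbon between the two ring oxygens. C8 is double-bonded to S6, and S6 carries O9; S6 has the formal plus charge and O9 the formal minus. As drawn, the dioxolane ring stands trans to O9 across the carbon-sulfur double bond. So the first molecule is `C1COC(/[CH:8]=[S+:6]/[O-:9])O1`, a neutral species overall.

The other molecule is `FC(F)(F)[C:1]#[CH:7]`. A triple bond joins its two reacting carbons: C1 carries a trifluoromethyl group and C7 carries one hydrogen.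

Whole thing as drawn, for my own reference: `C1COC(/[CH:8]=[S+:6]/[O-:9])O1.FC(F)(F)[C:1]#[CH:7]>>FC(F)(F)[C:1]1=[CH:7][C@H:8](C2OCCO2)[S:6][O:9]1`. The pairing of the ends matters here, so keep it straight: C8 goes to the hydrogen-bearing C7, and O9 goes to C1, the carbon with the trifluoromethyl group. In this one step C8-C7 forms and O9-C1 forms, C8-S6 drops to a single bond, and C7-C1 goes from a triple to a double bond. The reacting atoms C8, S6, O9, C1 and C7 form a ring of five atoms at the transition state.

The product is `FC(F)(F)[C:1]1=[CH:7][C@H:8](C2OCCO2)[S:6][O:9]1`, uncharged, with a five-membered ring made of O9, C1, C7, C8 and S6. Sulfur and oxygen are neighbours in that ring. The trifluoromethyl group ends up on C1, which now carries O9 and is double-bonded to C7. C7 keeps its hydrogen. The dioxolane ring stays intact outside the new ring, on C8, which keeps its hydrogen too and is drawn as a stereocentre.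

For this reaction's class there is a card, counted over 44 reactions that we computed ourselves; as drawn, each is a 1,3-dipolar cycloaddition of a sulfine (a thiocarbonyl oxide) to an alkyne, and each has a path that joins its two ends; all of them are computed here along the path that bonds the substituted carbon of the alkyne to the oxygen end of the dipole, and vary in the group trans to the oxygen on the thiocarbonyl S-oxide's hydrogen-bearing carbon and in the group on the triple bond. The level is ωB97M-V/def2-TZVP//B3LYP-D3(BJ)/def2-SVP in the gas phase, the energies are electronic, and a barrier counts from the separated molecules. On the card the middle eight tenths of the barriers run from 15.9 kcal/mol to 20.4 kcal/mol, around a median of 17.9 kcal/mol. Tried on its own members, each left out in turn, the median of the others misses the calculated barrier by 1.3 kcal/mol on the mean; 75% of these estimates lie within two kcal/mol. This reaction's own estimate, made without it, is 17.9 kcal/mol. Calculated, the barrier is 18.1 kcal/mol. That lies inside the span of the card's middle eight tenths. The estimate is 0.2 kcal/mol too low; this miss is smaller than the card's mean error, 1.3 kcal/mol. At the saddle point, C8-C7: between 2.06 Å and 2.24 Å in eight of ten of the card's reactions, 2.09 Å by the card's estimate, 2.19 Å in the calculation; O9-C1: between 2.13 Å and 2.42 Å in eight of ten of the card's reactions, 2.36 Å by the card's estimate, 2.16 Å in the calculation. Judged by how far the bond changes have come, the transition state is early.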